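`c1ccc(O/[CH:6]=[CH:1]/[O:5][CH2:9][C:8]#[CH:3])cc1`

Student: What happens to the bonds in this step, and where on the path does the transition state lie?

Tutor: Begin with the ring of six atoms in which the bonds change: C6, C1, O5, C9, C8 and C3, read around the ring. Here is the reaction as drawn, with those labels on the atoms: `c1ccc(O/[CH:6]=[CH:1]/[O:5][CH2:9][C:8]#[CH:3])cc1>>c1ccc(O[C@@H:6]([CH:3]=[C:8]=[CH2:9])[CH:1]=[O:5])cc1`. As drawn, from left to right, this step is a propargyl Claisen-type [3,3]-sigmatropic rearrangement to an allene.

Read the left side slowly. C6 and C1 share a double bond, and each of them carries an oxygen: C6 the oxygen that bears the phenyl ring, C1 the oxygen O5. From O5 the chain runs on to the methylene carbon C9, then to C8, and C8 is tied to the terminal carbon C3 by a triple bond. So the ring is open in the drawing: C3 and C6 have no bond between them.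

Now read the right side. C6-C3 is the new bond, and O5-C9 is lost. Around these two, the drawing changes as well. C1-O5 rises to a double bond, and C1 is now the aldehyde carbon. C6-C1 drops to a single bond. C9-C8 rises to a double bond, and C8-C3 goes from triple to double, leaving C3, C8 and C9 as an allene. C6 now bears its oxygen, a hydrogen, C3 and C1.

The path has a single stage. Two conventions come next, for the numbers along the way. What follows is electronic energy at B3LYP-D3(BJ)/def2-SVP in the gas phase wherever nothing else is named, with each barrier counted from the minimum at the reactant end of the path. Bond orders are Wiberg bond orders in the IAO basis and charges are IAO charges.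

Watch the distance C6-C3 and the bond O5-C9: 1% into the stretch of the path in which the bonds change, the electronic energy at B3LYP-D3(BJ)/def2-SVP in the gas phase stands at 13.2 kcal/mol above the minimum at the reactant end of the path; C6-C3 is 2.67 Å long (bond order 0.04), O5-C9 is 1.47 Å long (0.88).

Where does the transition state lie? The transition state lies at 37% of the stretch of the path in which the bonds change.

How high does it stand? The calculation gives a 23.8 kcal/mol barrier in electronic energy above the minimum at the reactant end of the path at B3LYP-D3(BJ)/def2-SVP in the gas phase. Beside it stands a 29.6 kcal/mol barrier in electronic energy above the minimum at the reactant end of the path at ωB97M-V/def2-TZVP//B3LYP-D3(BJ)/def2-SVP in the gas phase.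

How far have the forming and breaking bonds come there? The two forming and breaking bonds have made 38% of their change in bond order at the transition state, on average: by that measure (under 40% early, over 60% late) it is early; where it lies on the way, in per cent of the stretch, is another measure.

Now look again at C6-C3 and O5-C9, on the other side of the saddle point: 51% into the stretch of the path in which the bonds change, the electronic energy at B3LYP-D3(BJ)/def2-SVP in the gas phase stands at 21.0 kcal/mol above the minimum at the reactant end of the path; C6-C3 is 2.15 Å long (bond order 0.45), O5-C9 is 2.01 Å long (0.28).

At 51% of that stretch the path is not yet at its end: the energy there lies 46.0 kcal/mol above the minimum at the product end of the path. The step as a whole has a -25.0 kcal/mol reaction energy in electronic energy between the minima at the two ends of the path at B3LYP-D3(BJ)/def2-SVP in the gas phase.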